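The bonds to be made and broken carry their atom labels in the reaction as drawn: `CC(=O)c1cccc[c:4]1[O:3]/[C:7](C)=[N:1]/C>>CC(=O)c1cccc[c:4]1[N:1](C)[C:7](C)=[O:3]`. As drawn, from left to right, this step is a Chapman rearrangement.

The reactant is a neutral molecule built on a six-membered benzene ring, and two neighbouring ring carbons carry its substituents. One of these carbons has no label and bears an acetyl group. The other is C4, which bears O3. This oxygen is joined by single bonds to two carbons, C4 and C7. C7 carries a methyl group and is joined to N1 by a double bond, and N1 carries a methyl group of its own. The four reacting atoms thus form an open chain in the reactant, running from C4 through O3 and C7 to N1. The two ends of that chain, C4 and N1, share no bond as drawn. None of the four atoms bears a hydrogen atom, and neither structure shows a formal charge.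

Four bonds change in this step. C4-N1 forms, and C4-O3 breaks. O3-C7 rises to a double bond, and C7-N1 drops to a single bond. The acetyl group and the methyl groups on C7 and N1 have no bond among those that change.

What is new in the product is the attachment of N1 to the ring at C4, in the place that O3 held. N1 now bears three carbons: C4, C7 and its methyl carbon. C7 is now a carbonyl carbon with O3 as its oxygen, and it stands in a tertiary amide group whose nitrogen is N1. That amide nitrogen sits on the ring carbon next to the one bearing the acetyl group.

B3LYP-D3(BJ)/def2-SVP for energies, geometries and harmonic frequencies alike, an ideal gas at 298.15 K and 1 atm; in this class one molecule passes through the saddle point, and barriers count from the reactant at its lowest located minimum. From electronic to Gibbs free energy a barrier adds three changes: zero-point energy, thermal enthalpy, and entropy times minus the temperature. 32.3 kcal/mol in electronic energy, 32.0 kcal/mol in free energy: a correction of -0.3 kcal/mol. 127 reactions counted for the class: a median correction of -1.0 kcal/mol, four in five between -1.7 kcal/mol and -0.5 kcal/mol; here it lies over that range. For a further reaction of the class: its electronic barrier less 1.0 kcal/mol, margin 0.7 kcal/mol: enough in at least four of five counted reactions. Here: 32.3 kcal/mol less 1.0 kcal/mol leaves 31.3 kcal/mol, against 32.0 kcal/mol computed: 0.7 kcal/mol apart, inside the margin; the margin is the longer of that range's two sides from the median, so a reaction beyond the end nearer the median can still lie inside it.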